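`CCO/[C:3]([C:1](CC)=[O:7])=[C:2](\C)[O:8][C:6](C)=O>>CCO/[C:3](=[C:1](\CC)[O:7][C:6](C)=O)[C:2](C)=[O:8]`

`CC[C:1](=[O:7])/[C:3](F)=[C:2](/C)[O:8][C:6](C)=O>>CC/[C:1]([O:7][C:6](C)=O)=[C:3](\F)[C:2](C)=[O:8]`

Each of the two reactions drawn here, read from left to right, is a 1,5-shift of an acyl group between the two oxygens of an enol ester of a 1,3-dicarbonyl compound.

The single change between the two structures is the group on C3: the ethoxy member carries an ethoxy group there, the fluoro member a fluorine atom. Each reactant has a chain of three carbons, C1, C3 and C2, with a double bond between C3 and C2. C1 is a ketone carbon that bears an ethyl group and the carbonyl oxygen O7. C2 bears a methyl group and O8, and O8 carries an acetyl group through its carbonyl carbon C6. In both reactions the acetyl group passes from O8 to O7: O7-C6 forms and O8-C6 breaks. Along the chain, O7-C1 drops to a single bond, C1-C3 rises to a double bond, C3-C2 drops to a single bond and C2-O8 rises to a double bond. The varied group stands on C3, an atom in neither O7-C6 nor O8-C6; C3 is bonded to C1 and C2, which bear O7 and O8. Each product is again an enol ester: the acetyl group sits on O7, C1 keeps its ethyl group and is double-bonded to C3, and C2 is a ketone carbon bearing its methyl group and O8.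

Both members' barriers are counted from the reactant at its lowest located minimum; one set of geometries, from B3LYP-D3(BJ)/def2-SVP, serves both kinds of energy, and the harmonic frequencies come from there too; the numbers compared are barriers at B3LYP-D3(BJ)/def2-SVP in the gas phase; no lower barrier is named where the two lie within 1.0 kcal/mol; for the free energies every molecule counts as an ideal gas at 1 atm and 298.15 K. In electronic energy, the ethoxy member has a barrier of 14.0 kcal/mol and the fluoro member one of 15.8 kcal/mol; between the two lies a gap of 1.8 kcal/mol, the ethoxy member being the lower. For the ethoxy member the barrier in free energy is 16.0 kcal/mol, for the fluoro member it is 16.0 kcal/mol; to the tenth there is no gap: too close to call. The barriers move by +2.0 kcal/mol for the ethoxy member and by +0.2 kcal/mol for the fluoro member between electronic energy and free energy; the fluoro member's barrier less the ethoxy member's makes a gap of +1.8 kcal/mol before the change and of 0.0 kcal/mol after, a move of 1.8 kcal/mol. Taking the counted pairs of the class together, 311 pairs of 235 reactions, the median size of a barrier's move is 0.6 kcal/mol, that of a gap's move 0.4 kcal/mol; 0.7 kcal/mol or less is the move of eight gaps in ten; 175 of the pairs have a gap that is called in electronic energy: in free energy the order is kept in 148 of these, turned round in none and too close to call in 27; this pair is one of those counted. With a further pair of the class in view, the gap in electronic energy carries over to free energy as it is, within 0.7 kcal/mol in eight cases of ten; a single barrier moves further, though by less than twice as much: 0.6 kcal/mol in the median against 0.4 kcal/mol; how true the harmonic treatment is lies outside these numbers. The gap of this pair moves by 1.8 kcal/mol, which lies beyond the 0.7 kcal/mol that covers eight cases of ten; and the order that is called in electronic energy cannot be called in free energy.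

How often such an estimate holds was counted on some computed cases of the class; for further cases it may hold less often.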